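The bonds to make in `Cc1ccc([N:7]=[N+:5]=[N-:3])cc1.N#C[C:9](C#N)=[CH2:2]>>Cc1ccc([N:7]2[N:5]=[N:3][C:9](C#N)(C#N)[CH2:2]2)cc1` are N7-C2 and N3-C9. Nothing is drawn as breaking outright, and C2-C9 and N5-N7 each drop to a single bond. Look at what is being joined. N7 is the nitrogen on the benzene ring that carries the methyl group, and it starts the chain N7, N5, N3, with a formal positive charge on N5 and a formal negative charge on N3. C9 carries both cyano groups, and C2 is the bare methylene end of the alkene. So N7 goes to the methylene end, and N3 goes to the carbon with the two cyano groups. The product `Cc1ccc(N2CC(C#N)(C#N)N=N2)cc1` carries a five-membered ring of three nitrogens and two carbons.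

As drawn, from left to right, this step is a 1,3-dipolar cycloaddition of an azide to an alkene.

Anyone planning this step wants a few plain things answered. How high is the barrier? From which starting point is it counted? How far does the figure move when the method is swapped on the same structures, and what does a surrounding solvent do to it?

One convention comes first: what follows is electronic energy at ωB97M-V/def2-TZVP on geometries from B3LYP-D3(BJ)/def2-SVP in the gas phase, with each barrier counted from the separated molecules, wherever nothing else is named. The climb to the saddle point comes out as a barrier of 14.5 kcal/mol at ωB97M-V/def2-TZVP//B3LYP-D3(BJ)/def2-SVP in the gas phase, in electronic energy, above the separated molecules. The two molecules can also meet and settle into a complex, and that complex is a starting point of its own. From it, the calculation has a barrier of 19.7 kcal/mol at ωB97M-V/def2-TZVP//B3LYP-D3(BJ)/def2-SVP in the gas phase, in electronic energy, above the complex of the two partners.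

How far apart do the two zeros lie? That question also has an answer on the method that built the structures. Counted from the complex of the two partners the barrier in electronic energy at B3LYP-D3(BJ)/def2-SVP in the gas phase is 6.8 kcal/mol higher than counted from the separated molecules. The depth of the complex is no sharp number here: in a double-zeta basis close partners borrow each other's basis functions, and that lowers both the complex and the transition state by a few kcal/mol against the separated molecules.

Now go back to the separated molecules as the zero and leave every structure alone. Only the method used for the energy changes. With the saddle point and the minima on both sides kept as optimised at B3LYP-D3(BJ)/def2-SVP, the barrier in electronic energy above the separated molecules in the gas phase comes to 9.9 kcal/mol at B3LYP-D3(BJ)/def2-SVP, 13.5 kcal/mol at B3LYP-D3(BJ)/def2-TZVP, 12.5 kcal/mol at M06-2X/6-31G(d), 16.3 kcal/mol at ωB97X-D/def2-TZVP and 14.5 kcal/mol at ωB97M-V/def2-TZVP.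

Each of these can be set against the method that built the structures. Taking them in turn, with B3LYP-D3(BJ)/def2-SVP as the reference, B3LYP-D3(BJ)/def2-TZVP//B3LYP-D3(BJ)/def2-SVP gives a barrier, counted from the separated molecules, that is 3.6 kcal/mol higher, in electronic energy in the gas phase. Next in line, with B3LYP-D3(BJ)/def2-SVP as the reference, M06-2X/6-31G(d)//B3LYP-D3(BJ)/def2-SVP gives a barrier, counted from the separated molecules, that is 2.6 kcal/mol higher, in electronic energy in the gas phase. And for the third, with B3LYP-D3(BJ)/def2-SVP as the reference, ωB97X-D/def2-TZVP//B3LYP-D3(BJ)/def2-SVP gives a barrier, counted from the separated molecules, that is 6.4 kcal/mol higher, in electronic energy in the gas phase.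

One setting remains, the surroundings. What does a continuum of solvent do to the climb? Starting with one solvent, the barrier, counted from the separated molecules, falls by 1.8 kcal/mol on the way from the gas phase into a conductor-like polarizable continuum model of acetonitrile, at B3LYP-D3(BJ)/def2-SVP, in electronic energy. With a second model of that same solvent, the barrier, counted from the separated molecules, falls by 2.8 kcal/mol on the way from the gas phase into the SMD (solvation model based on density) continuum model of acetonitrile, at B3LYP-D3(BJ)/def2-SVP, in electronic energy. Turning to the other solvent, the barrier, counted from the separated molecules, moves by 0.9 kcal/mol on the way from the gas phase into a conductor-like polarizable continuum model of toluene, at B3LYP-D3(BJ)/def2-SVP, in electronic energy: the two values count as about the same. With its second model, the barrier, counted from the separated molecules, falls by 1.7 kcal/mol on the way from the gas phase into the SMD (solvation model based on density) continuum model of toluene, at B3LYP-D3(BJ)/def2-SVP, in electronic energy.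

That leaves the far side of the saddle point, where the ring stands finished. The ring closure comes with a reaction energy of -15.7 kcal/mol at ωB97M-V/def2-TZVP//B3LYP-D3(BJ)/def2-SVP in the gas phase, in electronic energy, between the minima at the two ends of the path. The same closure shows a reaction energy of -10.2 kcal/mol at B3LYP-D3(BJ)/def2-SVP in the gas phase, in electronic energy, between the minima at the two ends of the path.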